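How far along its path does the saddle point of this step lie, and how does that stand among the steps of its class?

Good question, and we will take it slowly, beginning with what the drawing alone tells us. The reactant is `COc1ccc([C:2]2=[CH:1][C@H:5](C)[N:9]=[N:3][CH2:8]2)cc1`. Its ring has six members. Going round it we meet C2, C1, C5, N9, N3 and C8. C2 carries an aryl group, a benzene ring with a methoxy group para to C2. C5 carries a methyl group and one hydrogen, and it is the one stereocentre of the molecule. C1 stands between these two carbons, carries one hydrogen and is joined to C2 by the carbon-carbon double bond of the ring. C8 is a methylene group between C2 and N3. N9 and N3 are joined by a double bond and carry no substituent. Each nitrogen has one carbon neighbour in the ring: N9 has C5, and N3 has C8.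

Now the whole step as drawn: `COc1ccc([C:2]2=[CH:1][C@H:5](C)[N:9]=[N:3][CH2:8]2)cc1>>COc1ccc([C:2](/[CH:1]=[CH:5]\C)=[CH2:8])cc1.[N:9]#[N:3]`. The step drawn here, read from left to right, is a retro-Diels-Alder loss of dinitrogen from a 3,6-dihydropyridazine to a diene.

Let us go through it bond by bond. C5-N9 breaks, and C8-N3 breaks. Those are the two bonds lost, and no bond forms between atoms that were apart in the reactant. Every other change is a change of order on a bond already there. N3-N9 goes from the double bond of the ring to the triple bond of dinitrogen, `N#N`, which departs as a molecule of its own. C1-C2 drops to a single bond. C5-C1 rises to a double bond, and C2-C8 rises to a double bond. The four carbons C8, C2, C1 and C5 now form an open chain, the diene `[CH2:8]=[C:2](/[CH:1]=[CH:5]\C)c1ccc(OC)cc1`. In it the aryl group still sits on C2, an inner carbon of the diene, and C8 is a terminal methylene end. The methyl group still sits on C5, at the other end of the diene, and C5 now carries one hydrogen and is a stereocentre no more. As drawn, the C5-C1 double bond is cis, with the methyl group and C2 on the same side.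

Where, on the way from the reactant to these two products, do C5-N9 and C8-N3 stand at the saddle point?

Energies are electronic, at B3LYP-D3(BJ)/def2-SVP in the gas phase, counted from the minimum at the reactant end of the path; how far a bond has come means the share made of its change in Wiberg bond order between the path's two ends. The step has a barrier of 13.2 kcal/mol and a reaction energy of -31.4 kcal/mol. The saddle point in numbers: C5-N9 1.89 Å (bond order 0.53) and C8-N3 1.83 Å (bond order 0.59). On the mean the two breaking bonds have come 42% of their way at the saddle point; the 274 steps of its class computed alike show a median of 38%, eight of ten between 35% and 41%: this step lies at the upper edge of that span, within a point of its end. Of these steps the half with a reaction energy of -31.5 kcal/mol or under has its saddle points at a median of 38%, the other half at 39%: within a point of each other: in this class the two halves do not part; this step is of the less downhill half. Its class beside two others computed alike, in the order of their median reaction energies; each gives that median and the median of how far the bonds have come at the saddle points: this step's own class, 274 steps: -31.5 kcal/mol, 38%; 43 steps of the kind a 4 pi electrocyclic ring closure of a pentadienyl cation: -19.5 kcal/mol, 29%; 73 steps of the kind a 1,5-shift of an acyl group between the two oxygens of an enol ester of a 1,3-dicarbonyl compound: +0.3 kcal/mol, 50%. Eight of ten or more of the steps of this step's class keep within 3 points of its median; allow for as much on a next step of the class.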